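The bonds to be made and broken are read from the labels of the reaction `C[C:6](C)=[S+:7][O-:4].C[C:8]#[C:3]C=O>>C[C:6]1(C)[S:7][O:4][C:8](C)=[C:3]1C=O`. As drawn, from left to right, this step is a 1,3-dipolar cycloaddition of a sulfine (a thiocarbonyl oxide) to an alkyne. Two bonds have to be made, C6-C3 and O4-C8, and the drawn structures show none that breaks outright: the other changes are changes of bond order. The sulfine `C[C:6](C)=[S+:7][O-:4]` is a chain of three atoms, C6, S7 and O4. C6 carries two methyl groups and is joined to S7 by a double bond. S7 bears a formal positive charge and is singly bonded to O4, which bears a formal negative charge. The two ends of this chain, C6 and O4, take up the new bonds, and S7, between them, takes on no new partner. The alkyne `C[C:8]#[C:3]C=O` holds the triple bond C3-C8. C8 carries a methyl group and C3 carries a formyl group, whose carbon and oxygen are unlabelled and keep their bonds as drawn. Neither alkyne carbon bears a hydrogen. The carbon end of the sulfine, C6, pairs with the formyl-bearing C3, and the oxygen end, O4, pairs with the methyl-bearing C8. C6-S7 drops to a single bond, and C3-C8 drops to a double bond. At the saddle point the reacting atoms C6, S7, O4, C8 and C3 form a ring of five atoms. What is new in the product `C[C:8]1=[C:3](C=O)[C:6](C)(C)[S:7][O:4]1` is a five-membered ring free of formal charges, in which C6 is a saturated carbon with its two methyl groups, and C8 and C3 are the two ends of a ring double bond, with O4 and the methyl group on C8 and the formyl group on C3. Counted from the separated molecules; in this class two molecules meet at the saddle point; all at B3LYP-D3(BJ)/def2-SVP, geometries and harmonic frequencies too, as ideal gases at 298.15 K and 1 atm each. A Gibbs free energy of activation adds to the electronic barrier the changes in zero-point energy, thermal enthalpy and, times minus the temperature, entropy. In electronic energy 5.9 kcal/mol, in free energy 21.5 kcal/mol: this reaction's correction comes to +15.6 kcal/mol. Two molecules become one unit at the saddle point, so free motion turns into vibration: the entropy term alone comes to +15.2 kcal/mol. Over 615 counted reactions of the class: a median of +13.8 kcal/mol, +12.6 kcal/mol to +15.3 kcal/mol for four in five; here it lies over that range. For a further reaction of the class: its electronic barrier plus 13.8 kcal/mol, margin 1.5 kcal/mol: enough in at least four of five counted reactions. This reaction's own sum, 19.7 kcal/mol, misses the computed 21.5 kcal/mol by 1.8 kcal/mol: outside the margin. The def2-SVP basis is too small for the bonds of oxidised sulfur. With the geometries unchanged, a better level, ωB97M-V/def2-TZVP, gives this step an electronic barrier of 17.6 kcal/mol.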